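What could a forecaster know before any calculation? It saw the structures, the bonds that change, the level and the medium, and it saw no number. The reaction as drawn is `COc1cccc([C:8]#[N+:5][O-:2])c1.CO[C:7]#[CH:9]>>COc1cccc(-[c:8]2[n:5][o:2][cH:9][c:7]2OC)c1`. As drawn, from left to right, this step is a 1,3-dipolar cycloaddition of a nitrile oxide to an alkyne. Partner A is `COc1cccc([C:8]#[N+:5][O-:2])c1`, which bears O2, N5 and C8, and partner B is `[CH:9]#[C:7]OC`, which bears C7 and C9.

Read the drawing atom by atom. In partner A an aryl ring carries C8, C8 is joined to N5 and N5 to O2, with a formal positive charge on N5 and a formal negative charge on O2. A methoxy group stands on that aryl ring, meta to C8. In partner B a methoxy group stands on C7, and C9 at the other end of the triple bond carries the hydrogen. The product on the right has a ring of five atoms. Two new bonds close it: C8-C7 and O2-C9.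

What needs settling next? Four things: how high the barrier is, how long each of the two forming bonds is at the transition state, and where on the path that point lies. The forecaster reasoned that the linear alkyne would have to bend on the way up. The forecaster reasoned that the methoxy group on C7 would lower the barrier by raising the highest occupied orbital of partner B. The forecaster judged that the methoxyphenyl group on partner A would be nearly neutral. From these considerations the forecaster inferred a single figure for the barrier above the separated molecules. The forecaster assumed that O2-C9 would be the longer of the two contacts at the transition state. The forecaster reasoned that two linear partners would bend only partly by that point and that the bonds would still be long. The forecaster concluded that the transition state would be early.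

Each of these claims can now be tested. What kind of point has the search found? The optimised structure has a single imaginary frequency of 435i cm-1, and the path has a single stage. Which motions make up that mode? C8-C7 makes up 66% of the stretching of the two forming bonds in the imaginary mode, and O2-C9 makes up 34% of the stretching of the two forming bonds in the imaginary mode.

How long is C8-C7 at this point? The calculation has C8-C7 measuring 2.24 Å at the transition state. The forecast of 2.20 Å for C8-C7 was 0.04 Å too short, which counts as a hit. The ring of the product has C8-C7 measuring 1.44 Å at the product end of the path.

And O2-C9? The optimised structure has O2-C9 measuring 2.31 Å at the transition state. The forecast of 2.50 Å for O2-C9 was 0.19 Å too long. The other end of the path holds O2-C9 measuring 1.35 Å at the product end of the path.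

A distance alone leaves a question open: how much bonding stands behind it? For that, the bond orders are of Wiberg's kind, in the IAO basis and the charges are IAO charges, at B3LYP-D3(BJ)/def2-SVP. The bonds that the partners bring along come next, with a bond order of 1.44 for N5-O2 at the transition state, a bond order of 2.08 for C8-N5 and a bond order of 2.49 for C7-C9. What about the charge on the atoms of the new carbon-oxygen contact? For O2 the calculation sets -0.37 e on O2 at the reactant end of the path beside -0.29 e on O2 at the transition state. For C9 the pair is -0.32 e on C9 at the reactant end of the path and -0.28 e on C9 at the transition state.

What of the two forming bonds themselves? The bond order of C8-C7 at the transition state, 0.25, and that of O2-C9, 0.21, are about the same. How far has each come on its way to the product? C8-C7 stands at 22% of its change in bond order at the transition state, and O2-C9 stands at 18% of its change in bond order. On average the two forming bonds stand at 20% of their change in bond order. The blind forecast that the transition state would be early holds: the saddle point is early.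

That leaves the energies, and a sceptic wants the scale named before any figure. Here the level is ωB97M-V/def2-TZVP//B3LYP-D3(BJ)/def2-SVP in the gas phase, energies are told in electronic energy and a barrier is measured from the separated molecules, save where something else is named. How far down does the whole step go? Between its two ends lies a -87.2 kcal/mol reaction energy at ωB97M-V/def2-TZVP//B3LYP-D3(BJ)/def2-SVP in the gas phase, in electronic energy, between the separate, relaxed molecules of the two sides.

What does it cost to reach the transition state? The answer starts with what each partner pays to deform. The electronic distortion energy of partner A at B3LYP-D3(BJ)/def2-SVP in the gas phase, 16.9 kcal/mol, is larger than that of partner B, 8.4 kcal/mol. The balance with the attraction between the partners comes next: the 16.9 kcal/mol of electronic energy to distort partner A, the 8.4 kcal/mol of electronic energy to distort partner B and the electronic interaction energy of -13.9 kcal/mol between them add up to the barrier of 11.4 kcal/mol in electronic energy above the separated molecules at B3LYP-D3(BJ)/def2-SVP in the gas phase.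

One question is left, the height on the scale named above. The calculation gives a barrier of 16.2 kcal/mol at ωB97M-V/def2-TZVP//B3LYP-D3(BJ)/def2-SVP in the gas phase, in electronic energy, above the separated molecules. The blind forecast of 11.0 kcal/mol for the barrier in electronic energy above the separated molecules at ωB97M-V/def2-TZVP//B3LYP-D3(BJ)/def2-SVP in the gas phase was 5.2 kcal/mol too low.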